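Let's start, you and I, with the drawing alone. What sits at the reacting atoms of `O=[C:1]1[C@H:5]2[CH:11]=[C:10](c3ccccc3)[C@@H:2]([O:7]1)[CH:4]=[C:3]2CO`? C5 carries a hydrogen and the carbonyl carbon C1, while C2 carries a hydrogen and the ring oxygen O7. Next door, C10 holds a phenyl group and C3 a hydroxymethyl group. On the right of the arrow you find `O=[C:1]=[O:7]` and `OC[c:3]1[cH:5][cH:11][c:10](-c2ccccc2)[cH:2][cH:4]1`. As drawn, from left to right, this step is a retro-Diels-Alder loss of carbon dioxide from the bicyclic adduct of a 2-pyrone and an alkyne.

What exactly is the molecule on the left? It is a bicycle with C5 and C2 as its bridgeheads. Three bridges join them: the ester unit of C1 and O7, the alkene carbons C11 and C10, and the alkene carbons C3 and C4.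

And on the right? You have two separate molecules. One is carbon dioxide, built from C1, O7 and the carbonyl oxygen. The other is a benzene ring, whose atoms run C3, C5, C11, C10, C2, C4 in that order, with C3 and C10 at opposite corners.

Which bonds are gone? C5-C1 breaks and C2-O7 breaks. Which are new? No pair of atoms is newly bonded on the product side. O7-C1 rises to a double bond in carbon dioxide. C5-C11, C5-C3, C10-C2 and C2-C4, drawn single on the left, gain double-bond character as bonds of the benzene ring. C11-C10 and C3-C4, drawn double on the left, are bonds of that same ring on the right.

Each reaction energy is taken between the separate, relaxed molecules of the two sides; electronic energies in the gas phase are used throughout; both levels are run on one set of geometries, from B3LYP-D3(BJ)/def2-SVP. For this step the calculation gives a reaction energy of -45.0 kcal/mol at B3LYP-D3(BJ)/def2-SVP and of -41.3 kcal/mol at ωB97M-V/def2-TZVP; that is a shift of +3.7 kcal/mol. In this class, with 367 steps counted, the shift has its median at +3.6 kcal/mol; +3.0 kcal/mol to +4.4 kcal/mol holds eight of ten; this step, one of those counted, lies inside that span. With a further step of this class in hand, the reaction energy at ωB97M-V/def2-TZVP is estimated as the one at B3LYP-D3(BJ)/def2-SVP plus 3.6 kcal/mol, allowing 0.8 kcal/mol, as far as that span reaches from the median; the margin is on the shift between the two levels alone, not on how accurate either level is. On this step: -45.0 kcal/mol plus 3.6 kcal/mol gives -41.4 kcal/mol, against -41.3 kcal/mol at ωB97M-V/def2-TZVP, a gap of 0.1 kcal/mol, inside the margin.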